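`O=C1CC[N+:4](=[CH2:5])[N-:8]1.CC(=O)N(C)[CH:9]=[CH2:2]>>CC(=O)N(C)[C@@H:9]1[CH2:5][N:4]2CCC(=O)[N:8]2[CH2:2]1`

`O=C1CC[N+:4](=[CH2:5])[N-:8]1.CCC[CH:9]=[CH2:2]>>CCC[C@H:9]1[CH2:5][N:4]2CCC(=O)[N:8]2[CH2:2]1`

One class holds both reactions shown: taken from left to right as drawn, either one is a 1,3-dipolar cycloaddition of an azomethine imine to an alkene.

The single change between the two reactions is the group on C9: an acetyl(methyl)amino group, bonded through its nitrogen, in the acetyl(methyl)amino member, and a propyl group, bonded through the end carbon of its chain, in the propyl member. On the left-hand side of either member stand two molecules. One is the azomethine imine, a five-membered ring in which N4 and N8 are bonded to each other; N4 carries a positive formal charge and a double bond to the methylene carbon C5, and N8 carries a negative formal charge. The other is an alkene with the double bond C9-C2, where C2 is a methylene end. On the right-hand side stands one bicyclic molecule, with two five-membered rings that share N4 and N8; the new ring runs through C9, C5, N4, N8 and C2. Its new bonds are C5-C9 and N8-C2. C5-N4 drops to a single bond, C9-C2 drops to a single bond, and the formal charges on N4 and N8 are gone. The changed group sits directly on C9, an atom whose bonds change: on the left-hand side this is an alkene carbon, on the right-hand side the ring carbon between C5 and C2.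

Only the medium changes; the reaction energies stay electronic and at B3LYP-D3(BJ)/def2-SVP; lower means further towards the negative; at 1.0 kcal/mol or less apart, two reaction energies are too close to call; right-hand side less left-hand side, taken between the separate, relaxed molecules of the two sides: that is either member's reaction energy; structures are not part of the comparison: reactants and products are the gas-phase ones in both media. In the gas phase the acetyl(methyl)amino member shows a reaction energy of -35.8 kcal/mol, the propyl member one of -42.9 kcal/mol: the propyl member is lower in reaction energy by 7.1 kcal/mol. In a conductor-like polarizable continuum model of acetonitrile the reaction energy of the acetyl(methyl)amino member is -30.2 kcal/mol and that of the propyl member -36.8 kcal/mol; the difference comes to 6.6 kcal/mol, and the lower value belongs to the propyl member. The difference, the propyl member's reaction energy less the acetyl(methyl)amino member's, is itself a reaction energy: that of a formal exchange, the propyl member's reaction run forwards and the acetyl(methyl)amino member's run backwards. On going from the gas phase to the conductor-like model of acetonitrile the reaction energy of the acetyl(methyl)amino member shifts by +5.6 kcal/mol, the one of the propyl member by +6.1 kcal/mol: the difference goes from -7.1 kcal/mol to -6.6 kcal/mol, a change of 0.5 kcal/mol. From 303 reactions of this class 288 pairs were formed and counted: by size, reaction energies shift by 5.5 kcal/mol in the median and differences change by 0.8 kcal/mol; eight in ten differences change by no more than 1.6 kcal/mol; a lower member can be named in the gas phase in 200 pairs: in the conductor-like model of acetonitrile the same member is lower in 165, the other in 3, and the call is too close in 32; the pairs counted for the class include this pair. For a pair of the class that was not counted, carry the difference in the gas phase over unchanged; eight times out of ten the difference in the conductor-like model of acetonitrile lies within 1.6 kcal/mol of that; the lower member stays the lower in 165 of 200 pairs that can be ranked; single reaction energies are shifted at least twice as much, 5.5 kcal/mol against 0.8 kcal/mol in the median; the accuracy of the continuum model is not what these counts test. In this pair the difference changes by 0.5 kcal/mol, within the rule's 1.6 kcal/mol; and the propyl member keeps the lower reaction energy from the gas phase to the conductor-like model of acetonitrile.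

How often such an estimate holds was counted on some computed cases of the class; for further cases it may hold less often.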